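Which groups sit at the reacting atoms? The phenoxy member is drawn as `C[C:6]1(C)[CH:8]=[C:9](Oc2ccccc2)[CH:4]=[CH:2][S:7]1>>C[C:6](C)=[CH:8]/[C:9](Oc1ccccc1)=[CH:4]\[CH:2]=[S:7]`, and the 4-bromophenyl member starts from `C[C:6]1(C)[CH:8]=[C:9](c2ccc(Br)cc2)[CH:4]=[CH:2][S:7]1`. Two methyl groups sit on C6, and C6 is bonded to S7. As drawn, one bond breaks, S7-C6. Along the open chain C6-C8 rises to a double bond, C8-C9 drops to a single bond, C9-C4 rises to a double bond, C4-C2 drops to a single bond and S7-C2 rises to a double bond.

Where is the one change? The two members differ in the group on C9. C9 stands at neither end of the breaking bond, and C8 lies between it and C6. The phenoxy group is joined to C9 through its oxygen, the 4-bromophenyl group through a ring carbon.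

What should that group do to the barrier? The forecaster reasoned that C6 would take on cationic character on losing sulfur. It argued that this charge would spread through C8 onto C9. The forecaster thought that the oxygen lone pair of the phenoxy group would support that charge. The forecaster also expected the phenoxy group to stabilize the product side. The 4-bromophenyl group was thought to delocalize charge somewhat without donating. The forecaster expected the phenoxy member to have the lower barrier, and it judged that the gap would be clear of the noise yet undramatic.

Unless something else is named, an energy here is an electronic energy at ωB97M-V/def2-TZVP on geometries from B3LYP-D3(BJ)/def2-SVP in the gas phase, and a barrier is counted from the reactant at its lowest located minimum. The blind forecast that the phenoxy member would have the lower barrier holds: the barrier in electronic energy above the reactant at its lowest located minimum at ωB97M-V/def2-TZVP//B3LYP-D3(BJ)/def2-SVP in the gas phase for the phenoxy member, 27.3 kcal/mol, is lower than that for the 4-bromophenyl member, 32.0 kcal/mol. In the calculation, the barrier in electronic energy above the reactant at its lowest located minimum at ωB97M-V/def2-TZVP//B3LYP-D3(BJ)/def2-SVP in the gas phase of the phenoxy member lies 4.7 kcal/mol below that of the 4-bromophenyl member. On the size of that gap, the blind forecast of 2.5 kcal/mol for the gap by which the phenoxy member would lie below the other, both barriers taken in electronic energy above the reactant at its lowest located minimum at ωB97M-V/def2-TZVP//B3LYP-D3(BJ)/def2-SVP in the gas phase, came out 2.2 kcal/mol too small.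

How do the two transition states compare at the breaking bond? Charges are IAO charges and bond orders are Wiberg bond orders in the IAO basis, at B3LYP-D3(BJ)/def2-SVP. At the two ends of S7-C6, the two members are about the same in the charge on S7 and the charge on C6, all at the transition state.

Where on the path does each member's saddle point stand? The transition state is late in both members.

Where does the step end? The reaction energy in electronic energy between the separate, relaxed molecules of the two sides at ωB97M-V/def2-TZVP//B3LYP-D3(BJ)/def2-SVP in the gas phase for the phenoxy member, 17.0 kcal/mol, is lower than that for the 4-bromophenyl member, 21.2 kcal/mol.

One further pair of barriers remains. The barrier in electronic energy above the reactant at its lowest located minimum at B3LYP-D3(BJ)/def2-SVP in the gas phase for the phenoxy member, 19.0 kcal/mol, is lower than that for the 4-bromophenyl member, 23.6 kcal/mol.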